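The question is how high the barrier of the step `C=[C:6]1O[C:9](O)=[CH:1][N:8]1C>>C=[C:6]1O[C@:9]1(O)/[CH:1]=[N:8]/C` stands, how long the two bonds C9-C6 and N8-C6 are at the transition state, and what that transition state looks like.

The forecaster pictured a ring contraction that collapses a five-membered ring into a three-membered ring. As drawn, the five-membered ring of the reactant runs through C6, the ring oxygen, C9, C1 and N8. C6 carries the exocyclic methylene, C9 carries the hydroxyl group and shares a double bond with C1, and N8 carries the methyl group. The bond N8-C6 breaks and the new bond C9-C6 forms, so C6, the ring oxygen and C9 close a three-membered ring. C9-C1 drops to a single bond and N8-C1 rises to a double bond, which leaves the imine on C9.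

The forecaster reasoned that C6 would slide across the ring from N8 to C9. It thought that the reactant would give up the delocalization over its ring framework. The forecaster argued that the product would pay for a three-membered ring with an exocyclic double bond. The forecaster assumed that a shift of carbon of this kind would have no low-energy concerted path, and that C6 would have to pass through a geometry partly bonded to both N8 and C9. The forecaster concluded that these costs would all add to the barrier. The forecaster inferred a late transition state, because the product should lie much higher in energy than the reactant. Such a transition state should have the new bond C9-C6 already fairly short and N8-C6 stretched well beyond a normal single bond.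

Now the calculated structures. The new bond ends the path with a C9-C6 distance of 1.44 Å at the product end of the path, and the saddle point has a C9-C6 distance of 1.85 Å at the transition state. The forecast of 1.95 Å for C9-C6 is 0.10 Å longer than the calculated value and counts as a hit. The bond that breaks begins the path with an N8-C6 distance of 1.38 Å at the reactant end of the path and meets the saddle point with an N8-C6 distance of 2.12 Å at the transition state. The forecast of 2.05 Å for N8-C6 is 0.07 Å shorter than the calculated value and counts as a hit.

The height of the climb comes next: energies are given in electronic energy at ωB97M-V/def2-TZVP//B3LYP-D3(BJ)/def2-SVP in the gas phase, unless something else is named, and a barrier is counted from the minimum at the reactant end of the path. The barrier in electronic energy above the minimum at the reactant end of the path in the gas phase, always with the saddle point and the minima on both sides as optimised at B3LYP-D3(BJ)/def2-SVP, comes to 84.1 kcal/mol at B3LYP-D3(BJ)/def2-SVP, 85.8 kcal/mol at M06-2X/def2-TZVP and 84.6 kcal/mol at ωB97M-V/def2-TZVP. The blind forecast of 58.0 kcal/mol for the barrier in electronic energy above the minimum at the reactant end of the path at ωB97M-V/def2-TZVP//B3LYP-D3(BJ)/def2-SVP in the gas phase lies 26.6 kcal/mol under the calculated value. The step as a whole carries a reaction energy in electronic energy between the minima at the two ends of the path at ωB97M-V/def2-TZVP//B3LYP-D3(BJ)/def2-SVP in the gas phase that comes to 26.0 kcal/mol.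

The look of the saddle point is a matter of bond orders and charges, and by bond order is meant the Wiberg bond order in the IAO basis, by charge the IAO charge, at B3LYP-D3(BJ)/def2-SVP. Around the migrating carbon the calculation has a bond order of 0.42 for C9-C6 at the transition state and a bond order of 0.36 for N8-C6. The chain through C1 has a bond order of 1.59 for N8-C1 and a bond order of 1.25 for C9-C1. The nitrogen carries a charge of -0.14 e on N8 at the reactant end of the path and a charge of -0.24 e on N8 at the transition state. The migrating carbon carries a charge of 0.29 e on C6 at the reactant end of the path and a charge of 0.23 e on C6 at the transition state. The hydroxyl-bearing carbon carries a charge of 0.34 e on C9 at the reactant end of the path and a charge of 0.28 e on C9 at the transition state. As for progress, C9-C6 has covered 42% of the way to its product bond order, and N8-C6 has covered 69% of the way to its product bond order. The two forming and breaking bonds have made 56% of their change in bond order on average, with a synchronicity of 0.77 at the transition state. At the transition state, C9-C6 is less advanced than N8-C6, and the path runs in one stage. The blind forecast that the transition state would be late does not hold: this is a central transition state.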